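In `CC(C)C[C@:4]1(C(F)(F)F)[CH2:2][C:9](=O)[O:7]1>>CC(C)C[C:4](C(F)(F)F)=[O:7].O=[C:9]=[CH2:2]`, the bonds C2-C4 and O7-C9 have to break, while C2-C9 and C4-O7 each rise to a double bond. As drawn, from left to right, this step is a [2+2] cycloreversion of a beta-lactone to a ketene and a carbonyl compound.

What is the reactant? It is `CC(C)C[C@:4]1(C(F)(F)F)[CH2:2][C:9](=O)[O:7]1`, one molecule built around a four-membered ring. The ring runs from C4 to C2, on to C9, on to O7 and back to C4. The O7-C9 bond is the ester link of that ring.

What sits at each of the four atoms? C4 is a stereocentre with four carbon or oxygen neighbours: C2 and O7 in the ring, and outside it a trifluoromethyl group and an isobutyl group, attached through its methylene end. C2 is a ring methylene carbon with two hydrogens, bonded to C4 and C9. C9 bears a carbonyl oxygen outside the ring, and its other two neighbours are C2 and O7. O7 has C4 and C9 as its two neighbours and bears nothing else. Every atom on both sides is neutral as drawn.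

What is new on the right-hand side? The four-membered ring is gone, and two molecules stand in its place. One is the ketone `CC(C)C[C:4](=[O:7])C(F)(F)F`: C4 now bears a double bond to O7 and keeps its trifluoromethyl and isobutyl groups, and it has ceased to be a stereocentre. The other is the ketene `[CH2:2]=[C:9]=O`: C2 keeps its two hydrogens and bears a double bond to C9, and C9 keeps its carbonyl oxygen.

Both barriers are electronic energies in the gas phase, counted from the reactant at its lowest located minimum, on geometries from B3LYP-D3(BJ)/def2-SVP. This step's barrier is 54.5 kcal/mol at B3LYP/def2-SVP and 54.0 kcal/mol at B3LYP-D3(BJ)/def2-SVP: it moves by -0.5 kcal/mol. The 161 steps of its class computed alike show -0.6 kcal/mol in the median for that change, eight of ten between -1.1 kcal/mol and 0.0 kcal/mol: this step lies inside that span. The barrier at B3LYP/def2-SVP with the class's median added came within 0.6 kcal/mol of the barrier at B3LYP-D3(BJ)/def2-SVP in eight of ten or more of these steps: allow for as much on a next step of the class. For this step the sum is 53.9 kcal/mol and the barrier at B3LYP-D3(BJ)/def2-SVP 54.0 kcal/mol: 0.1 kcal/mol apart, within the allowance.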